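The groups at the reacting atoms can be read from the reaction as drawn, `CC/[N:9]=[C:4](\COC)[N:8](C)[C:3](C)=O>>CC[N:9](/[C:4](COC)=[N:8]/C)[C:3](C)=O`. The step drawn here, read from left to right, is a 1,3-shift of an acyl group between the two nitrogens of an amidine. In the reactant, N8 carries a methyl group and the acetyl group, bonded through its carbonyl carbon C3, which also bears a methyl group and the carbonyl oxygen. N9 carries an ethyl group. The carbon C4 bears a methoxymethyl group, with a single bond to N8 and a double bond to N9. The acetyl carbon C3 passes from N8 to N9: C3-N8 breaks and C3-N9 forms. In the same step, N8-C4 rises to a double bond and C4-N9 drops to a single bond. In the product, N9 is bonded to the ethyl group, the acetyl carbon C3 and C4, and N8 is bonded to its methyl group and C4 alone. The product is an isomer of the reactant and a different compound. Barriers are heights above the reactant at its lowest located minimum; no structure was relaxed in a solvent model: each such model acts on the gas-phase geometries as they are; the level is B3LYP-D3(BJ)/def2-SVP throughout, and the kind of energy is electronic. For this step a barrier of 30.8 kcal/mol in the gas phase stands beside one of 28.3 kcal/mol in a conductor-like polarizable continuum model of acetonitrile; that makes a shift of -2.5 kcal/mol. In the class as counted, 86 steps, this change of medium moves the barrier by -2.1 kcal/mol in the median; -3.8 kcal/mol to -0.8 kcal/mol covers eight of ten steps; this step belongs to those counted and lies within that span. Should a further step of the class come up, take 2.1 kcal/mol off its barrier in the gas phase to estimate the one in the conductor-like model of acetonitrile; the margin that goes with the estimate is 1.7 kcal/mol (so far does the span reach from its median); the margin speaks of the shift alone and leaves open whether the continuum model is right; at 1.7 kcal/mol the margin is over half of the median's 2.1 kcal/mol: the rule says which way the barrier shifts rather than how far. Worked through for this step, 30.8 kcal/mol less 2.1 kcal/mol equals 28.7 kcal/mol; the barrier computed in the conductor-like model of acetonitrile is 28.3 kcal/mol, a distance of 0.4 kcal/mol, inside the margin; had nothing been taken off, 2.5 kcal/mol would lie between the two.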